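Start with what sits on the reacting atoms in this step: `C[C:3]#[N+:8][CH2-:4].C[C:5](C)=[N:6]c1ccco1>>C[C:3]1=[N:8][CH2:4][N:6](c2ccco2)[C:5]1(C)C`. Partner A is `[CH2-:4][N+:8]#[C:3]C`, which bears C3, C4 and N8, and partner B is `C[C:5](C)=[N:6]c1ccco1`, which bears C5 and N6. Look at partner A. C3 carries a methyl group and is triple-bonded to N8, which has the positive formal charge, and N8 is joined to C4, a methylene end with the negative formal charge. Now partner B. C5 carries two methyl groups and is double-bonded to N6, and N6 carries a furan ring.

The step drawn here, read from left to right, is a 1,3-dipolar cycloaddition of a nitrile ylide to an imine.

What has to change? C3-C5 forms and C4-N6 forms, so a five-membered ring closes through C3, N8, C4, N6 and C5. C5-N6 drops to a single bond, and C3-N8 drops to a double bond. In the product, C5 is a ring carbon with both methyl groups on it, and N6 has the furan ring as its substituent. So you have some questions to ask. Do the two new bonds appear in one stage? Does one of them run ahead of the other? Which partner pays more to get into shape? How high is the climb, and where does it end?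

Take the first question. In the calculation, the path has a single stage. The saddle point has a single imaginary frequency of 265i cm-1. How long are the new bonds there? The optimised structure has 2.12 Å for C3-C5 and 2.67 Å for C4-N6 at the transition state. At the other end of the path stand a C3-C5 distance of 1.53 Å at the product end of the path and a C4-N6 distance of 1.47 Å.

Now, how far has each bond come? Here by bond order is meant the Wiberg bond order in the IAO basis, by charge the IAO charge, at B3LYP-D3(BJ)/def2-SVP. At the saddle point you find C3-C5 with a bond order of 0.36 at the transition state and C4-N6 with a bond order of 0.15. In terms of progress, C3-C5 stands at 38% of its change in bond order, and C4-N6 stands at 15% of its change in bond order. Along the path C4-N6 lags behind C3-C5. And the old double bond of partner B? The structure has C5-N6 with a bond order of 1.48 at the transition state. This is an early transition state.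

Time for the energies. The setting, unless another is named: electronic energy, M06-2X/def2-TZVP//B3LYP-D3(BJ)/def2-SVP, the gas phase, with a barrier measured from the complex of the two partners. How high is the climb? The calculation gives an 11.1 kcal/mol barrier in electronic energy above the complex of the two partners at M06-2X/def2-TZVP//B3LYP-D3(BJ)/def2-SVP in the gas phase. Which partner pays more for its shape at the saddle point? The electronic distortion energy of partner B at B3LYP-D3(BJ)/def2-SVP in the gas phase, 11.8 kcal/mol, is larger than that of partner A, 8.8 kcal/mol. What do you get when you set those costs against the attraction between the partners? The 8.8 kcal/mol of electronic energy to distort partner A, the 11.8 kcal/mol of electronic energy to distort partner B and the electronic interaction energy of -17.5 kcal/mol between them add up to the barrier of 3.1 kcal/mol in electronic energy above the separated molecules at B3LYP-D3(BJ)/def2-SVP in the gas phase. And where does the step end? Next comes a -57.2 kcal/mol reaction energy in electronic energy between the minima at the two ends of the path at M06-2X/def2-TZVP//B3LYP-D3(BJ)/def2-SVP in the gas phase.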